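Picture yourself in the forecaster's seat. What did it have to work with? It had the drawn structures, the list of bonds that change, the level of theory and the medium. What was hidden from it? Every number of the calculation.

Here is the step as drawn: `C[C:6](N)([NH2:5])[CH2:9]O[CH:7]=[CH2:1]>>[H]/[N:5]=[C:6](\C)N.O1[CH:7]([CH3:1])[CH2:9]1`. The reactant `[CH2:1]=[CH:7]O[CH2:9][C:6](C)(N)[NH2:5]` is a single molecule. The product side holds two molecules, `[H]/[N:5]=[C:6](\C)N` and `[CH3:1][CH:7]1[CH2:9]O1`. Read the labels with me. In the reactant H5 sits on N5, and N5 sits on C6. C6 also carries a methyl group, a second amino group and the methylene carbon C9. C9 is bonded to the ether oxygen, the oxygen to C7, and C7 is doubly bonded to C1. Now set the products beside that picture. The bond H5-N5 breaks and C1-H5 forms. The bond C9-C6 breaks and C7-C9 forms, so the oxygen, C7 and C9 make a ring of three atoms. C6-N5 rises to a double bond, and C7-C1 drops to a single bond. How many reacting atoms make up the ring at the saddle point? Six: C1, H5, N5, C6, C9 and C7.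

How did the forecaster argue from there? It reasoned that building a small ring while giving up a whole carbon-carbon single bond should be costly. It therefore expected a barrier above that of a simple hydrogen shift. The forecaster reasoned that the small ring and the new carbon-carbon bond would repay their cost only once they were largely made. On that ground it expected a late transition state, one that should look like the products. The forecaster pictured C9-C6 stretched beyond its ordinary length. It also expected H5-N5 to be clearly broken, with the hydrogen already moved toward C1.

Now the calculation, geometry first. At the saddle point it gives lengths of 1.85 Å for C1-H5 and 1.78 Å for C7-C9 and 1.08 Å for H5-N5 and 2.42 Å for C9-C6 at the transition state. How far has each bond changed? You need a convention for that question: the charges are IAO charges and the bond orders are of Wiberg's kind, in the IAO basis, at B3LYP-D3(BJ)/def2-SVP on the data set's geometries. For the two bonds to hydrogen the calculation finds that H5-N5 has made 19% of its change in bond order at the transition state, and C1-H5 has made 16% of its change in bond order. For the two bonds at the methylene carbon it finds that C9-C6 has made 72% of its change in bond order, and C7-C9 has made 53% of its change in bond order. Over the whole set, on average the four forming and breaking bonds stand at 40% of their change in bond order. Where does the charge sit? The calculation gives C1 with a charge of -0.52 e and C6 with a charge of 0.29 e.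

How high is the saddle point? A word on the convention before any energy: barriers are counted from the reactant as the data set optimised it on its own; unless something else is named they are given in electronic energy, in the gas phase, at B3LYP-D3/TZVP. The energies are the RGD1 data set's own, at B3LYP-D3/TZVP; the set assigned the saddle point to this reaction with a trained classifier and reports no path followed from it at a DFT level; bond orders and charges are ours, at B3LYP-D3(BJ)/def2-SVP on the data set's geometries. For the forward direction the calculation gives a barrier of 71.8 kcal/mol in electronic energy at B3LYP-D3/TZVP in the gas phase (above the reactant as the data set optimised it on its own). Between the two sides it gives a reaction energy of 12.8 kcal/mol in electronic energy at B3LYP-D3/TZVP in the gas phase (between the molecules of the two sides, each as the data set optimised it on its own). For the way back it gives a reverse barrier of 59.0 kcal/mol in electronic energy at B3LYP-D3/TZVP in the gas phase (above the separate products, each as the data set optimised it on its own).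

That leaves the verdicts, item by item. On the height: the blind forecast of 45.0 kcal/mol for the barrier in electronic energy at B3LYP-D3/TZVP in the gas phase (above the reactant as the data set optimised it on its own) came out 26.8 kcal/mol too low. On the look of the saddle point: the blind forecast that the transition state would be late does not hold: the transition state is early. On the bond between hydrogen and nitrogen: the blind forecast of 1.35 Å for H5-N5 at the transition state came out 0.27 Å too long. On the carbon-carbon bond that is given up: the forecast of 2.15 Å for C9-C6 came out 0.27 Å too short.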